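`Cl[C:5]([C@H:2](c1ccccc1)[CH2:6][CH:7]=[CH2:4])=[CH2:1]`

The question is how high the barrier of this step stands and which number that word means.

C2 carries the phenyl group and C5, next to it, carries the chlorine in the step `Cl[C:5]([C@H:2](c1ccccc1)[CH2:6][CH:7]=[CH2:4])=[CH2:1]>>Cl/[C:5](=[CH:2]\c1ccccc1)[CH2:1][CH2:4][CH:7]=[CH2:6]`. C5 is double-bonded to the methylene end C1. C2 is also joined to the methylene C6, which leads on to C7 and the terminal methylene C4. As drawn, C4-C1 forms and C6-C2 breaks in the same step. C7-C6 and C2-C5 each rise to a double bond, and C4-C7 and C5-C1 each drop to a single bond. The chlorine stays on C5 and the phenyl group stays on C2. In the product, C1 and C4 are two joined methylene units.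

As drawn, from left to right, this step is a Cope rearrangement.

At the transition state the reacting atoms form a ring of six atoms, in the boat shape.

The forecaster pictured two loosely bound allyl fragments at the transition state. The forecaster expected the phenyl group on C2 to lower the barrier through conjugation with partial radical character at that end. The forecaster judged the effect of the chlorine on C5 to be small. The forecaster reasoned that a boat would lie above a chair, with the central carbons of the two fragments close together. The forecaster reasoned from the barrier of an unsubstituted chair, with a deduction for the phenyl group and an addition for the boat. The forecaster expected conjugation of the phenyl group with the new alkene and its higher substitution to make the step clearly downhill.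

Energies are given in electronic energy at ωB97M-V/def2-TZVP//B3LYP-D3(BJ)/def2-SVP in the gas phase and a barrier is counted from the reactant at its lowest located minimum, unless something else is named.

The calculation gives a barrier of 43.4 kcal/mol at ωB97M-V/def2-TZVP//B3LYP-D3(BJ)/def2-SVP in the gas phase, in electronic energy, above the reactant at its lowest located minimum. The blind forecast of 37.0 kcal/mol for the barrier in electronic energy above the reactant at its lowest located minimum at ωB97M-V/def2-TZVP//B3LYP-D3(BJ)/def2-SVP in the gas phase proved 6.4 kcal/mol too low.

The first correction brings a barrier of 42.2 kcal/mol at ωB97M-V/def2-TZVP//B3LYP-D3(BJ)/def2-SVP in the gas phase, in electronic energy with zero-point energy, above the reactant at its lowest located minimum. Next comes a barrier of 41.7 kcal/mol at ωB97M-V/def2-TZVP//B3LYP-D3(BJ)/def2-SVP in the gas phase, in enthalpy, above the reactant at its lowest located minimum.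

The free energy of activation is the difference in free energy between the transition state and the reactant, the quantity that enters the rate of the step.

For this quantity the saddle point has a barrier of 43.9 kcal/mol at ωB97M-V/def2-TZVP//B3LYP-D3(BJ)/def2-SVP in the gas phase, in free energy (harmonic, 1 atm), above the reactant at its lowest located minimum. A separate treatment of the low modes yields a barrier of 43.1 kcal/mol at ωB97M-V/def2-TZVP//B3LYP-D3(BJ)/def2-SVP in the gas phase, in free energy (low modes after Grimme, 1 atm), above the reactant at its lowest located minimum. The standard state is the last thing to vary: the harmonic treatment has a barrier of 43.9 kcal/mol at ωB97M-V/def2-TZVP//B3LYP-D3(BJ)/def2-SVP in the gas phase, in free energy (harmonic, 1 M), above the reactant at its lowest located minimum, and the other treatment has a barrier of 43.1 kcal/mol at ωB97M-V/def2-TZVP//B3LYP-D3(BJ)/def2-SVP in the gas phase, in free energy (low modes after Grimme, 1 M), above the reactant at its lowest located minimum.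

The starting point of the count is a choice as well, and the other one here gives a barrier of 43.4 kcal/mol at ωB97M-V/def2-TZVP//B3LYP-D3(BJ)/def2-SVP in the gas phase, in electronic energy, above the minimum at the reactant end of the path.

The step ends with a reaction energy of -1.8 kcal/mol at ωB97M-V/def2-TZVP//B3LYP-D3(BJ)/def2-SVP in the gas phase, in electronic energy, between the reactant and the product, each at its lowest located minimum. The blind forecast of -13.0 kcal/mol for the reaction energy in electronic energy between the reactant and the product, each at its lowest located minimum at ωB97M-V/def2-TZVP//B3LYP-D3(BJ)/def2-SVP in the gas phase proved 11.2 kcal/mol too low. The path shows a reaction energy of -0.1 kcal/mol at ωB97M-V/def2-TZVP//B3LYP-D3(BJ)/def2-SVP in the gas phase, in electronic energy, between the minima at the two ends of the path. The path also carries a reaction energy of -3.4 kcal/mol at B3LYP-D3(BJ)/def2-SVP in the gas phase, in electronic energy, between the minima at the two ends of the path.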